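`N#Cc1cccc([N:6]=[N+:2]=[N-:1])c1.C[C:9]([N+](=O)[O-])=[CH2:3]>>C[C@:9]1([N+](=O)[O-])[N:6](c2cccc(C#N)c2)[N:2]=[N:1][CH2:3]1`

`C[N:6]=[N+:2]=[N-:1].C[C:9]([N+](=O)[O-])=[CH2:3]>>C[N:6]1[N:2]=[N:1][CH2:3][C@:9]1(C)[N+](=O)[O-]`

The pair shown is made of two reactions of a single class: each time, from left to right as drawn, a 1,3-dipolar cycloaddition of an azide to an alkene.

In the 3-cyanophenyl member and the methyl member alike, the left-hand side holds one and the same alkene, whose C9 carries a nitro group and a methyl group and whose C3 is a methylene end. Beside this alkene stands an azide with the nitrogen chain N6, N2, N1. Each right-hand side is a single molecule built on a ring of five atoms, running N6, N2, N1, C3, C9. Two bonds form in both reactions: N6-C9 joins one end of the azide chain to the alkene carbon that bears the nitro group, and N1-C3 joins the other end to the methylene carbon. N6-N2 drops to a single bond, and C9-C3 drops to a single bond. The formal charges of the azide chain are gone from the right-hand side. The one group that is changed is the substituent on N6: a 3-cyanophenyl group in the 3-cyanophenyl member, a methyl group in the methyl member. On the left-hand side this group sits directly on N6, an atom whose bonds change. On the right-hand side it sits on the same atom, now a ring nitrogen, next to C9 and N2. In the 3-cyanophenyl member, the cyano group stands off the reacting atoms, on the benzene ring, meta to the carbon bonded to N6.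

Two reaction energies within 1.0 kcal/mol of each other are too close to call; otherwise the more negative one is named as the lower; the level B3LYP-D3(BJ)/def2-SVP and electronic energy are common to the four reaction energies; the four numbers rest on the structures optimised in the gas phase; both reaction energies are defined alike: the difference between the separate, relaxed molecules of the two sides, with the left-hand side subtracted. In the gas phase the reaction energy of the 3-cyanophenyl member is -26.7 kcal/mol and that of the methyl member -29.8 kcal/mol; the methyl member's reaction energy is the lower of the two, by 3.1 kcal/mol. For the reaction energy in a conductor-like polarizable continuum model of toluene the calculation returns -27.0 kcal/mol for the 3-cyanophenyl member and -30.1 kcal/mol for the methyl member; the methyl member's reaction energy is the lower of the two, by 3.1 kcal/mol. The methyl member's reaction energy less the 3-cyanophenyl member's equals the energy of an exchange on paper, in which the methyl member's reaction runs forwards and the 3-cyanophenyl member's backwards. As the medium changes, the 3-cyanophenyl member's reaction energy shifts by -0.3 kcal/mol, the methyl member's by -0.3 kcal/mol; the difference is -3.1 kcal/mol both times: unchanged to the tenth. From 758 reactions of this class 837 pairs were formed and counted: a pair's difference changes by a median of 0.3 kcal/mol, against 0.5 kcal/mol for a reaction energy alone, both as sizes; in eight pairs out of ten the change is 0.7 kcal/mol or less; for the 574 pairs that can be ranked in the gas phase, the ranking in the conductor-like model of toluene is the same in 541, reversed in none and too close to call in 33; this pair was itself counted for the class. On a further pair from this class, no correction is applied: the difference in the gas phase is taken over in the conductor-like model of toluene, and eight times out of ten that misses by 0.7 kcal/mol or less; of the 574 ranked pairs the ranking survives in 541; for a single reaction energy the median shift is 0.5 kcal/mol: above a difference's 0.3 kcal/mol, yet under twice that; the counts compare one setting with the other and give no verdict on the continuum model. The rule holds exactly here: the difference is the same to the tenth at both settings; the methyl member stays the lower member, in the gas phase and in the conductor-like model of toluene.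

How often such an estimate holds was counted on some computed cases of the class; for further cases it may hold less often.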